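`C/[CH:4]=[C:7](\N)[CH:5]=[C:3](O)O`

The bonds to be made and broken lie among C3, C4, C5 and C7 in `C/[CH:4]=[C:7](\N)[CH:5]=[C:3](O)O>>C[C@@H:4]1[C:3](O)(O)[CH:5]=[C:7]1N`: C3-C4 forms, and no bond breaks outright. In this step, as in every member of its class, a carbon-carbon bond forms, a carbon-carbon single bond becomes a double bond and two carbon-carbon double bonds become single bonds; the members are steps that start from one molecule, all from a public data set and recomputed here. Membership goes by the changing bonds and by which of them share an atom, not by what else the molecule bears; the largest member has 10 non-hydrogen atoms.

What is the starting molecule? It is an open chain of four carbon atoms, running C4, C7, C5, C3, with a methyl group on C4. It is a diene: C4-C7 and C3-C5 are its double bonds, and the single bond C7-C5 joins them.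

What sits at the reacting atoms? C4 bears the methyl group and one hydrogen. C7 bears an amino group. C5 bears one hydrogen. C3, at the other end of the chain, bears two hydroxyl groups.

How do the bonds of the chain change? C3-C4 closes the chain end to end. C3-C5 drops to a single bond, C7-C4 drops to a single bond, and C7-C5 rises to a double bond. At the saddle point the reacting atoms form a ring of four atoms.

What is new in the product? The product `C[C@H:4]1[C:7](N)=[CH:5][C:3]1(O)O` is a carbon ring of four atoms with one double bond. In it, C3 is a saturated carbon holding both hydroxyl groups, and C4 is a stereocentre as drawn.

In this class one molecule passes through the saddle point; its barriers here are measured from the minimum at the reactant end of the path, at B3LYP-D3(BJ)/def2-SVP, gas phase, on that level's own geometries and harmonic frequencies. No vibration is ever at rest; what all of them keep at absolute zero is the zero-point energy, and its change enters the barrier. This step's barrier goes from 41.8 kcal/mol in electronic energy to 40.5 kcal/mol with zero-point energy: by -1.3 kcal/mol. 344 steps counted for the class: a median correction of -1.3 kcal/mol, four in five between -1.8 kcal/mol and -0.8 kcal/mol; this step's correction lies inside that range. On a further step of the class take 1.3 kcal/mol off the electronic barrier and keep a margin of 0.5 kcal/mol: that held in at least four of five counted steps. Checked on this step itself: 40.5 kcal/mol from the rule, 40.5 kcal/mol from the calculation, a distance of 0.0 kcal/mol, inside the margin.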